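`N#C[c:8]1[cH:7][cH:4]o[cH:9]1.C1CC1[CH:6]=[O:1]`

The cyano group sits on C8 of the furan `N#C[c:8]1[cH:7][cH:4]o[cH:9]1`, and C8 is bonded directly to C9, one of the two ring carbons that react. C9 carries one hydrogen and is bonded to the ring oxygen. The other reacting ring carbon, C4, also carries one hydrogen and is bonded to the ring oxygen and to C7, so C7 stands between C4 and the cyano-bearing C8. C7 carries a hydrogen as well. The partner is cyclopropanecarbaldehyde, `[O:1]=[CH:6]C1CC1`. Its carbonyl carbon C6 carries one hydrogen and a cyclopropyl group, and it is double-bonded to the carbonyl oxygen O1. The three-membered ring therefore stands directly on a reacting atom.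

The labelled reaction is `N#C[c:8]1[cH:7][cH:4]o[cH:9]1.C1CC1[CH:6]=[O:1]>>N#C[C:8]1=[CH:7][C@@H:4]2O[C@H:9]1[O:1][C@@H:6]2C1CC1`. C4-C6 forms between a ring carbon of the furan and the carbonyl carbon, and C9-O1 forms between the other ring carbon and the carbonyl oxygen. In the same step, C6-O1 drops to a single bond, C4-C7 drops to a single bond, C8-C9 drops to a single bond, and C7-C8 rises to a double bond. At the transition state, the reacting atoms form a ring of six atoms, and the approach is endo.

The product `N#C[C:8]1=[CH:7][C@@H:4]2O[C@H:9]1[O:1][C@@H:6]2C1CC1` is bicyclic, with C4 and C9 as its bridgeheads. Three bridges join them: the former ring oxygen of the furan, the two-carbon unit C7 and C8, and the two-atom unit C6 and O1. The cyano group stays on C8, which is now a carbon of the one remaining ring double bond and is attached to the bridgehead C9. The cyclopropyl group stays on C6, which is bonded to the bridgehead C4 and to O1. C9 now carries two oxygens, the former ring oxygen and O1, along with its hydrogen. C4, C6 and C9 are drawn as stereocentres.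

As drawn, this reaction is a hetero-Diels-Alder reaction of a diene with a heterodienophile; a card of that class is counted over 33 such reactions that we have computed ourselves, each with a path that joins its two ends; all of them are computed here along the path that takes the endo approach, and pair a furan with an aliphatic aldehyde. The level is ωB97M-V/def2-TZVP//B3LYP-D3(BJ)/def2-SVP in the gas phase, the energies are electronic, and a barrier counts from the separated molecules. On the card the middle eight tenths of the barriers run from 14.3 kcal/mol to 28.6 kcal/mol, around a median of 26.1 kcal/mol. As an estimate for a member left out, the median of the others has a mean absolute error of 4.6 kcal/mol; for 42% of the members it lies within two kcal/mol. Left out in its turn, this reaction is given 26.1 kcal/mol. The barrier from the calculation itself is 29.0 kcal/mol. That lies over the upper end of the span of the card's middle eight tenths. The estimate came out 2.9 kcal/mol too low, a miss smaller than the card's mean error of 4.6 kcal/mol. At the saddle point, C4-C6 measures 1.83 Å to 1.95 Å in eight of ten of the card's reactions, 1.87 Å by the card's estimate and 1.95 Å in the calculation; C9-O1 measures 1.90 Å to 2.07 Å in eight of ten of the card's reactions, 1.98 Å by the card's estimate and 1.88 Å in the calculation. The saddle point is central, judged by how far the bond changes have come.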